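Take this step and read it with me: `COC(=O)[C@:6]12C[C@H](SC)[C@H:4]([CH:1]=[CH:7]1)[O:9][C:5]2=O>>COC(=O)[C:6]1=[CH:7][CH:1]=[CH:4][C@@H](SC)C1.O=[C:5]=[O:9]`. The step drawn here, read from left to right, is a retro-Diels-Alder loss of carbon dioxide from the bicyclic adduct of a 2-pyrone and an alkene. What sits on the atoms that react? You find a methyl ester group on C6, whose other three partners are a methylene group, C5 and C7, and C6 carries no hydrogen. C4 carries one hydrogen and is bonded to C1, to O9 and to a carbon bearing a methylthio group. C5 is a carbonyl carbon, bonded to C6, to O9 and to its doubly bonded oxygen. C1 and C7 each carry one hydrogen and share a double bond.

How is the left-hand molecule put together? C6 and C4 are its two bridgeheads, and three bridges join them: C7 with C1, C5 with O9, and the methylene group with the carbon bearing the methylthio group. What do you get on the right? You get two molecules. One is carbon dioxide, made of C5, O9 and the carbonyl oxygen of C5. The other is a six-membered carbon ring: C6, C7, C1 and C4 in a row, plus the two carbons of the remaining bridge.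

Which bonds change? C6-C5 breaks and C4-O9 breaks. C6-C7 rises to a double bond, and so does C1-C4, while C7-C1 drops to a single bond. O9-C5 rises to a double bond. C6 and C4 are drawn as stereocentres on the left; on the right each is a doubly bonded carbon.

Every structure stays as optimised in the gas phase; a solvent model changes the energy alone; one level serves throughout, B3LYP-D3(BJ)/def2-SVP, and the energies are electronic; each barrier stands above the reactant at its lowest located minimum. The barrier of this step is 24.6 kcal/mol in a conductor-like polarizable continuum model of acetonitrile, 24.9 kcal/mol in the SMD (solvation model based on density) continuum model of acetonitrile: the change of model shifts the barrier by +0.3 kcal/mol. Taking the 400 counted steps of the class together, a median shift of +0.3 kcal/mol is found, and a span of +0.1 kcal/mol to +0.4 kcal/mol for eight of ten; this step belongs to those counted and lies within that span. Should a further step of the class come up, the estimate of the barrier in the SMD model of acetonitrile is the value in the conductor-like model of acetonitrile plus 0.3 kcal/mol, the margin being 0.2 kcal/mol (so far does the span reach from its median); the margin tells how well the one model's barrier can stand in for the other's, nothing on either model's accuracy; with 0.2 kcal/mol of margin on 0.3 kcal/mol, eight cases of ten share the sign of the shift, while its size runs from +0.1 kcal/mol to +0.4 kcal/mol. For the step at hand, 24.6 kcal/mol plus 0.3 kcal/mol gives 24.9 kcal/mol, the very value computed in the SMD model of acetonitrile, to the tenth; with nothing added the gap would be 0.3 kcal/mol. On the same geometries the more reliable ωB97M-V/def2-TZVP puts this step's gas-phase barrier 7.7 kcal/mol higher than B3LYP-D3(BJ)/def2-SVP does.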